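At the reactant end of the path, before any bond has started to change, no bond joins the azide to the alkene. The step as drawn is `C[N:3]=[N+:9]=[N-:4].COC(=O)O[CH:7]=[CH2:1]>>COC(=O)O[C@H:7]1[N:3](C)[N:9]=[N:4][CH2:1]1`. As drawn, from left to right, this step is a 1,3-dipolar cycloaddition of an azide to an alkene.

The azide is a chain of three nitrogen atoms. N3 carries the methyl group and is doubly bonded to N9, the central atom, which bears a positive formal charge. N4, the terminal atom, is doubly bonded to N9 and bears a negative formal charge. The alkene has a double bond between C7 and C1. C7 carries one hydrogen and the oxygen of the methyl carbonate group, and C1 is a methylene end. Two bonds must form, N3-C7 and N4-C1. They join the two ends of the azide chain to the two ends of the alkene, so a ring closes. The drawn product holds a ring of five atoms. It runs from C7 through N3, N9, N4 and C1 back to C7. In the same step N3-N9 drops to a single bond, and C7-C1 drops to a single bond. The methyl group stays on N3, the carbonate group stays on C7, and the drawn product carries no formal charges.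

Energies and bond orders come next. What follows is electronic energy at B3LYP-D3(BJ)/def2-SVP in the gas phase, with each barrier counted from the complex of the two partners, wherever nothing else is named. The bond orders are of Wiberg's kind, in the IAO basis. The distances to watch are those between N3 and C7 and between N4 and C1. Once 5% of the stretch of the path in which the bonds change lies behind, the electronic energy at B3LYP-D3(BJ)/def2-SVP in the gas phase has come to 9.1 kcal/mol above the complex of the two partners; N3-C7 measures 2.49 Å (bond order 0.07), N4-C1 measures 2.55 Å (0.07).

Where on the path does the transition state lie? 42% of the stretch of the path in which the bonds change lies before the transition state. How high is the transition state? The calculation gives an 18.2 kcal/mol barrier at B3LYP-D3(BJ)/def2-SVP in the gas phase, in electronic energy, above the complex of the two partners. Beside it stands a 22.7 kcal/mol barrier at ωB97M-V/def2-TZVP//B3LYP-D3(BJ)/def2-SVP in the gas phase, in electronic energy, above the complex of the two partners. How far have the bond changes come at that point? Judged by how far the bond changes have come at the transition state, 35% on average (under 40% early, over 60% late), the transition state is early; the per cent of the stretch says where it lies on the way, which is another measure. The path runs in one stage.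

Then N3-C7 and N4-C1 come up once more. Once 99% of the stretch of the path in which the bonds change lies behind, the electronic energy at B3LYP-D3(BJ)/def2-SVP in the gas phase has come to 19.1 kcal/mol below the complex of the two partners; N3-C7 measures 1.57 Å (bond order 0.92), N4-C1 measures 1.53 Å (0.97). The point at 99% of that stretch is not the path's end: its energy stands 7.8 kcal/mol above the minimum at the product end of the path. The whole path has a reaction energy of -26.9 kcal/mol at B3LYP-D3(BJ)/def2-SVP in the gas phase, in electronic energy, between the minima at the two ends of the path.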